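`C[SiH:6](C)[C:5](c1cccc(C#N)c1)=[O:8]`

Which bonds have to be made and broken between Si6, C5 and O8? Here is the step as drawn: `C[SiH:6](C)[C:5](c1cccc(C#N)c1)=[O:8]>>C[SiH:6](C)[O:8][C:5]c1cccc(C#N)c1`. The step drawn here, read from left to right, is a 1,2-shift of silicon from carbon to oxygen in an acylsilane. Read the left side with me. You have a benzene ring with two substituents meta to each other: a cyano group and the acyl carbon C5. C5 is double-bonded to O8, singly bonded to Si6, and joined to the ring by its remaining bond. What else sits on Si6? Two methyl groups and one hydrogen, which complete four bonds at silicon. Now turn to the right side. Si6-O8 forms as a new bond, and Si6-C5 breaks. What becomes of C5-O8? It drops to a single bond, and O8 now links C5 to Si6. What do you find at C5? Count its bonds: one to O8, one to the ring, with no hydrogen and no formal charge. You are looking at a neutral carbene carbon bearing a silyloxy group.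

The zero of every barrier is the reactant at its lowest located minimum; all barriers rest on electronic energies from B3LYP-D3(BJ)/def2-SVP; nothing was optimised in a solvent model: the gas-phase geometries are kept, and the energy in such a model is computed on them as they are. This step's barrier is 36.8 kcal/mol in the gas phase and 37.9 kcal/mol in a conductor-like polarizable continuum model of acetonitrile, and the shift is +1.1 kcal/mol. Among the steps counted for the class, 105 in all, a median shift of +1.0 kcal/mol is found, and a span of +0.2 kcal/mol to +1.7 kcal/mol for eight of ten; this step is one of the counted; it lies within that span. As for a further step of this class, add 1.0 kcal/mol to its barrier in the gas phase to estimate the one in the conductor-like model of acetonitrile; the margin that goes with the estimate is 0.8 kcal/mol, the farthest that the span runs from its median; the margin is as wide as the shift scatters in the class and says nothing of a model's accuracy; more than half of the median shift is margin here (0.8 kcal/mol of 1.0 kcal/mol): the direction carries to a further step, the size much less so. On the present step 36.8 kcal/mol plus 1.0 kcal/mol comes out at 37.8 kcal/mol; in the conductor-like model of acetonitrile the calculation finds 37.9 kcal/mol, and that leaves 0.1 kcal/mol, inside the margin; with nothing added the gap would be 1.1 kcal/mol.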